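Take the structures as drawn and ask which groups sit on the reacting atoms: `Br[C:4](=[CH2:1])[N-:8][N+:7]#[C:6]c1ccccc1>>Br[C:4]1=[N:8][N:7]=[C:6](c2ccccc2)[CH2:1]1`. The step drawn here, read from left to right, is a 1,5-electrocyclisation of an N-vinyl nitrile imine.

What do you see on C4? A bromine atom, and beside it a double bond to C1, the methylene end of the vinyl group, which carries two hydrogens. C4 also holds N8, and that places the vinyl group on nitrogen. N8 carries the formal negative charge and has two neighbours, C4 and N7. N7 carries the formal positive charge and is joined by a triple bond to C6. And C6? Its other neighbour is the phenyl group.

Now read along the chain: C1, C4, N8, N7, C6. You have five atoms in a row, with C1 at one end and C6 at the other.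

What has to change? Look at the two ends of the chain: C6-C1 forms, and it is the one new bond in the drawing. Inside the chain the remaining bonds shift. N8-C4 rises to a double bond. C4-C1 drops to a single bond. C6-N7 drops to a double bond. The link between the two nitrogens is drawn single on both sides.

Where do the formal charges go? Neither nitrogen carries one on the right-hand side. There you have a five-membered ring of three carbons and two nitrogens, with the bromine on C4, the phenyl group on C6, and C1 as a ring methylene between them.

Barriers from the reactant at its lowest located minimum, in electronic energy, in the gas phase, on geometries optimised at B3LYP-D3(BJ)/def2-SVP. At M06-2X/def2-TZVP this step's barrier is 20.7 kcal/mol, at ωB97M-V/def2-TZVP 15.4 kcal/mol: a move by -5.3 kcal/mol. Over 100 steps of the class, computed alike, that change has a median of -4.1 kcal/mol; its middle eight tenths run from -5.1 kcal/mol to -3.7 kcal/mol: this step lies under the lower end of that span. A next step of this class computed alike: its barrier at M06-2X/def2-TZVP plus the class's median, give or take 1.0 kcal/mol, is what to expect at ωB97M-V/def2-TZVP: it held in eight of ten or more of these steps. For this step the sum is 16.6 kcal/mol and the barrier at ωB97M-V/def2-TZVP 15.4 kcal/mol: 1.2 kcal/mol apart, outside the allowance; without the median added the miss is 5.3 kcal/mol; this step is itself among the 100 steps counted.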